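`[BH3-:7][NH3+:1].COC[N:5]=[C:6](C)C`

The bonds to be made, H1-N5 and H7-C6, and those to be broken, H1-N1 and B7-H7, stand in `[BH3-:7][NH3+:1].COC[N:5]=[C:6](C)C>>[BH2:7][NH2:1].COC[NH:5][CH:6](C)C`. As drawn, from left to right, this step is a transfer of two hydrogens from an amine borane to an imine. The amine borane `[BH3-:7][NH3+:1]` joins B7, which bears three hydrogens including H7 and a formal negative charge, to N1, which bears three hydrogens including H1 and a formal positive charge. The imine `COC[N:5]=[C:6](C)C` has a double bond between N5 and C6. C6 bears two methyl groups, and N5 bears a methylene carbon linked through oxygen to a methyl group. C6-N5 drops to a single bond. In the amine `COC[NH:5][CH:6](C)C`, N5 now bears the former H1 and C6 now bears the former H7. In `[BH2:7][NH2:1]`, B7 and N1 each bear two hydrogens and no formal charge. Gas phase, electronic energies, barriers from the separated molecules; the geometries come from B3LYP-D3(BJ)/def2-SVP. -7.1 kcal/mol: by so much this step's barrier moves from B3LYP/def2-SVP, 10.2 kcal/mol, to B3LYP-D3(BJ)/def2-SVP, 3.1 kcal/mol. In its class, 73 steps computed alike, the same change comes to -7.4 kcal/mol in the median and to between -8.2 kcal/mol and -6.1 kcal/mol in eight of ten: this step lies inside that span. What carries over to a next step computed alike is the barrier at B3LYP/def2-SVP plus the class's median, with an allowance of 1.3 kcal/mol, as an estimate of the barrier at B3LYP-D3(BJ)/def2-SVP: eight of ten or more of the counted steps lay inside. Left as it stands, this step's 10.2 kcal/mol at B3LYP/def2-SVP lies 7.1 kcal/mol from its barrier at B3LYP-D3(BJ)/def2-SVP; the class's median added gives a sum of 2.8 kcal/mol, 0.3 kcal/mol away: within the allowance. This step is itself among the 73 steps counted. This step's barrier is better taken from ωB97M-V/def2-TZVP, which on the same geometries gives 10.9 kcal/mol.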